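`CC(=O)ON[CH:1]=O.O=[C:8]=[NH:5]`

Which bonds have to be made and broken among C1, H1, C8 and N5 in the reaction `CC(=O)ON[CH:1]=O.O=[C:8]=[NH:5]>>CC(=O)ON[C:1](=O)[C:8](=O)[NH2:5]`? A class here gathers steps in which the same bonds change; in this step a carbon-carbon bond forms, a hydrogen-nitrogen bond forms, a carbon-hydrogen bond breaks and a carbon-nitrogen double bond becomes a single bond; its fellow members are steps that start from two molecules, from a public data set, recomputed here. In the steps of one class the same bonds change and the same ones share an atom; the members have at most 10 non-hydrogen atoms.

Which atoms does each molecule bring? One reactant is a formamide whose nitrogen carries an acetoxy group, that is, an acetyl group joined to the nitrogen through an oxygen. Its formyl carbon, C1, has a double bond to oxygen and single bonds to that nitrogen and to H1. The nitrogen also bears one hydrogen of its own. The other reactant is isocyanic acid, a chain of three heavy atoms. C8 stands in the middle of it, with a double bond to oxygen and a double bond to N5, and N5 bears one hydrogen.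

What happens at the named atoms? C1 parts with H1 and takes on C8: C1-H1 breaks and C1-C8 forms. H1 goes to N5, where N5-H1 forms, and C8-N5 drops to a single bond.

What do the reacting atoms look like at the saddle point? There they form a ring of four atoms, running C1, C8, N5, H1.

What is new in the product? The new C1-C8 bond links two carbonyl carbons, one beside the other. C8 now bears C1, and N5 has become an amino nitrogen with two hydrogens, the former H1 among them.

Both barriers are electronic energies in the gas phase, counted from the separated molecules, on geometries from B3LYP-D3(BJ)/def2-SVP. Between B3LYP-D3(BJ)/def2-SVP and ωB97M-V/def2-TZVP this step's barrier moves by +4.4 kcal/mol: from 63.7 kcal/mol to 68.1 kcal/mol. Among the 76 steps of its class computed alike the median move is +3.7 kcal/mol; between +1.5 kcal/mol and +6.8 kcal/mol lie eight of ten: this step lies inside that span. For a next step of this class computed alike, add the class's median to its barrier at B3LYP-D3(BJ)/def2-SVP and allow 3.1 kcal/mol either way for the barrier at ωB97M-V/def2-TZVP: it held in eight of ten or more of these steps. For this step the sum of 63.7 kcal/mol and the median is 67.4 kcal/mol; the barrier at ωB97M-V/def2-TZVP is 68.1 kcal/mol, 0.7 kcal/mol away, within the allowance; without the median the distance is 4.4 kcal/mol. This step belongs to the 76 steps counted.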